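What is drawn? The reaction is `C/[N+:4]([CH2-:2])=[CH:7]/C.FC(F)(F)[CH:9]=[CH2:1]>>C[N:4]1[CH2:2][CH2:1][C@@H:9](C(F)(F)F)[C@@H:7]1C`. The dipole `[CH2-:2]/[N+:4](C)=[CH:7]\C` has C2 and C7 at its ends and N4 in the middle, with a methyl group on N4 and another on C7. Two bonds form, C7-C9 and C2-C1, and the drawn product holds a ring of five atoms. The second member keeps this dipole and pairs it with the alkene `[CH2:1]=[CH:9]CC#N`. What has been changed? One group, and it stands on C9, an atom that takes a new bond: a trifluoromethyl group in one member, a cyanomethyl group in the other. In the cyanomethyl group a methylene stands between C9 and the cyano group. C1 carries no group in either member.

What should that change do to the barrier? The forecaster reasoned that the three fluorines would pull density out of the double bond. It reasoned that this pull would lower the energy of the alkene's empty orbital. The forecaster expected the cyano group to reach the double bond only through the saturated methylene, and it thought that this influence would be strongly attenuated. The forecaster concluded that the trifluoromethyl alkene would have the lower barrier. It expected a moderate gap from an inductive effect alone.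

Now the barriers. Unless something else is named, an energy here is an electronic energy at ωB97M-V/def2-TZVP on geometries from B3LYP-D3(BJ)/def2-SVP in the gas phase and a barrier is counted from the separated molecules. The blind forecast that the trifluoromethyl member would have the lower barrier holds: the barrier in electronic energy above the separated molecules at ωB97M-V/def2-TZVP//B3LYP-D3(BJ)/def2-SVP in the gas phase for the trifluoromethyl member, -5.0 kcal/mol, is lower than that for the cyanomethyl member, -1.6 kcal/mol. As for the size of the gap, the blind forecast of 2.5 kcal/mol for the gap by which the trifluoromethyl member would lie below the other, both barriers taken in electronic energy above the separated molecules at ωB97M-V/def2-TZVP//B3LYP-D3(BJ)/def2-SVP in the gas phase, came out 0.9 kcal/mol too small, which counts as a hit. From the trifluoromethyl member to the cyanomethyl member, the barrier in electronic energy above the separated molecules at ωB97M-V/def2-TZVP//B3LYP-D3(BJ)/def2-SVP in the gas phase of the cyanomethyl member lies 3.4 kcal/mol above that of the trifluoromethyl member.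

A gap between barriers says nothing yet about the saddle points themselves. What has to be known there? How far each new bond has come, what charge sits on the reacting carbons, and where the step ends. Two terms need fixing: the bond orders are of Wiberg's kind, in the IAO basis and the charges are IAO charges, at B3LYP-D3(BJ)/def2-SVP.

The varied group stands on C9. The bond to ask about next is C7-C9. The share of its change in bond order that C7-C9 has made at the transition state of the trifluoromethyl member, 15%, is smaller than that at the transition state of the cyanomethyl member, 23%. And the new bond at the other end of the alkene? The share of its change in bond order that C2-C1 has made at the transition state of the trifluoromethyl member, 19%, is smaller than that at the transition state of the cyanomethyl member, 25%. How evenly do the two bonds change within each member? C2-C1 and C7-C9 are about equally far along at the transition state of the trifluoromethyl member, and C2-C1 and C7-C9 are about equally far along at the transition state of the cyanomethyl member. Where does this put the saddle point on the path? The transition state is early in both members.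

What charge sits on C9, the atom carrying the group? The charge on C9 at the transition state of the trifluoromethyl member, -0.25 e, is more negative than that at the transition state of the cyanomethyl member, -0.18 e. And on C1? The charge on C1 at the transition state of the trifluoromethyl member, -0.29 e, is more positive than that at the transition state of the cyanomethyl member, -0.32 e. At the other pair of reacting carbons, the two members are about the same in the charge on C7 and the charge on C2, all at the transition state.

Where does the step end? The reaction energy in electronic energy between the separate, relaxed molecules of the two sides at ωB97M-V/def2-TZVP//B3LYP-D3(BJ)/def2-SVP in the gas phase for the trifluoromethyl member, -76.5 kcal/mol, is lower than that for the cyanomethyl member, -73.5 kcal/mol.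

What do the two barriers come to with the method behind the geometries? The barrier in electronic energy above the separated molecules at B3LYP-D3(BJ)/def2-SVP in the gas phase for the cyanomethyl member, -5.0 kcal/mol, is higher than that for the trifluoromethyl member, -9.1 kcal/mol.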